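In the reaction `CO/[C:5](=[N:6]\C)[N-:4][N+:9]#[C:1]c1cc(F)cc(F)c1>>CO[c:5]1[n:6](C)[c:1](-c2cc(F)cc(F)c2)[n:9][n:4]1`, C1 carries a phenyl ring with two fluorine atoms, C5 carries a methoxy group and N6 carries a methyl group. The five atoms N6, C5, N4, N9 and C1 form an open chain, with a formal negative charge on N4 and a formal positive charge on N9. The step drawn here, read from left to right, is a ring closure of an N-imidoyl nitrile imine to a 4H-1,2,4-triazole. The product `CO[c:5]1[n:4][n:9][c:1](-c2cc(F)cc(F)c2)[n:6]1C` contains a five-membered ring. C1-N6 is the one bond drawn as new, and the drawing shows no bond that breaks. The remaining changes lie within the chain: C5-N6 drops to a single bond, N4-C5 rises to a double bond, and C1-N9 goes from a triple bond to a bond of the ring.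

By bond order is meant the Wiberg bond order in the IAO basis, by charge the IAO charge, at B3LYP-D3(BJ)/def2-SVP. How far has the new bond come at the saddle point, and where do the bonds of the chain stand there? What happens to the charges on the two atoms that are to be joined? How high is the barrier, and where does the step end?

The optimised saddle structure has C1-N6 measuring 2.47 Å at the transition state and a C1-N6 bond order of 0.17. In terms of progress, C1-N6 stands at 12% of its change in bond order, and the saddle point is early. Along the chain, the same structure has a C5-N6 bond order of 1.66 at the transition state, an N4-C5 bond order of 1.11 and a C1-N9 bond order of 2.19. The path has a single stage. The atoms to be joined start out as C1 with a charge of 0.09 e at the reactant end of the path and N6 with a charge of -0.41 e. The saddle structure holds C1 with a charge of 0.15 e at the transition state and N6 with a charge of -0.38 e.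

Now the energies: what follows is electronic energy at PBE0-D3(BJ)/def2-SVP on geometries from B3LYP-D3(BJ)/def2-SVP in the gas phase, with each barrier counted from the minimum at the reactant end of the path, wherever nothing else is named. Closing the ring requires a barrier that comes to 5.6 kcal/mol in electronic energy above the minimum at the reactant end of the path at PBE0-D3(BJ)/def2-SVP//B3LYP-D3(BJ)/def2-SVP in the gas phase. The step ends with a -57.6 kcal/mol reaction energy in electronic energy between the minima at the two ends of the path at PBE0-D3(BJ)/def2-SVP//B3LYP-D3(BJ)/def2-SVP in the gas phase.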